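`C1CC([C@@H:9]2[CH:5]=[CH:4][CH2:6]2)C1`

Study notes on one ring opening. Start with what hangs where: C9 carries a cyclobutyl group and one hydrogen, C6 is a bare methylene with two hydrogens, and C5 and C4 are the two alkene carbons, each with one hydrogen. The step as drawn is `C1CC([C@@H:9]2[CH:5]=[CH:4][CH2:6]2)C1>>C1CC(/[CH:9]=[CH:5]/[CH:4]=[CH2:6])C1`.

Left side first. The reacting ring is a cyclobutene: C9 is bonded to C5 and to C6, C5 is double-bonded to C4, and C4 is bonded to C6, which closes the ring. The second ring, the cyclobutyl group, hangs from C9 by a single bond and holds no labelled atom. That group comes through the arrow untouched. C9 is the one stereocentre drawn in the reactant.

Right side next. The ring of labelled carbons is gone, and C9, C5, C4 and C6 now form an open chain, a conjugated diene. The cyclobutyl group sits at the C9 end and a methylene at the C6 end. The stereocentre is gone too, and C9 is now part of a double bond drawn as E.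

Now the bookkeeping, read straight off the two drawings. C9-C6 breaks, so the ring opens between the cyclobutyl-bearing carbon and the methylene. C9-C5 rises to a double bond. C4-C6 rises to a double bond. C5-C4 drops to a single bond. No new bond appears between atoms that were apart, and no hydrogen moves: each labelled carbon keeps the hydrogens it started with. One neutral molecule goes in and one neutral isomer comes out, with no formal charge on either side.

So the whole step is one ring bond lost and the double bonds reshuffled along the chain. How high is the saddle point of this opening?

No structure was relaxed in a solvent: each number there rests on single points at the gas-phase geometries and is set against the gas phase; energies are electronic, at B3LYP-D3(BJ)/def2-SVP, the barrier counted from the minimum at the reactant end of the path; 0.5 kcal/mol or less counts as about the same.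

In the calculation the ring opening has a barrier of 33.0 kcal/mol in the gas phase.

Acetonitrile lowers the barrier by 0.3 kcal/mol in the conductor-like model and leaves it unchanged to the tenth of a kcal/mol in SMD: both count as about the same as in the gas phase.

Toluene lowers the barrier by 0.2 kcal/mol in the conductor-like model and raises it by 0.3 kcal/mol in SMD: both count as about the same as in the gas phase.

In the conductor-like model the barrier comes out about the same in acetonitrile and in toluene: 0.1 kcal/mol apart.

Charges are IAO charges.

The labelled atoms are the ring carbons C9, C5, C4 and C6 of the reactant as drawn: C9-C6 breaks, C9-C5 and C4-C6 rise to double bonds, and C5-C4 drops to a single bond.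

Signs aside, the labelled atoms bear about as much charge at the transition state as at the reactant end of the path.

Of every 100 steps computed alike whose labelled atoms bear about as much charge, signs aside, at the transition state, acetonitrile in the conductor-like model lowers the barrier in 54, leaves it about the same in 33 and raises it in 13: this step is one of the 33 with about the same barrier; in SMD acetonitrile leaves this step's barrier about the same.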